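Start with the groups on and next to the reacting atoms in this reaction: `CC1(C)[C@@H](C=O)[C@H:8]2[CH:3]=[CH:2][C@@H:5]1[C:1](=O)[O:6]2>>O=[C:1]=[O:6].CC1(C)[C@@H](C=O)[CH:8]=[CH:3][CH:2]=[CH:5]1`. The step drawn here, read from left to right, is a retro-Diels-Alder loss of carbon dioxide from the bicyclic adduct of a 2-pyrone and an alkene. What does C5 carry? It bears one hydrogen, the carbonyl carbon C1, the alkene carbon C2, and the ring carbon that holds two methyl groups. And C8? It bears one hydrogen, the ester oxygen O6, the alkene carbon C3, and the ring carbon that holds the formyl group. Three links of two atoms each join C5 and C8: the ester unit C1 and O6, the alkene carbons C2 and C3, and the two saturated ring carbons. Any two of these links make a six-membered ring. Which bonds change? C5-C1 breaks and C8-O6 breaks, and O6-C1 rises to a double bond, which frees carbon dioxide, `O=C=O`. In the remaining carbocycle, `CC1(C)[CH:5]=[CH:2][CH:3]=[CH:8][C@@H]1C=O`, C5-C2 and C3-C8 each rise to a double bond, and C2-C3 drops to a single bond. Barriers from the reactant at its lowest located minimum, in electronic energy, in the gas phase, on geometries optimised at B3LYP-D3(BJ)/def2-SVP. This step's barrier reads 41.5 kcal/mol at M06-2X/def2-TZVP and 41.0 kcal/mol at ωB97M-V/def2-TZVP, a move by -0.5 kcal/mol. The 244 steps of its class computed alike show -0.5 kcal/mol in the median for that change, eight of ten between -0.7 kcal/mol and -0.2 kcal/mol: this step lies inside that span. In eight of ten or more of these steps the class's median, added to the barrier at M06-2X/def2-TZVP, gave the barrier at ωB97M-V/def2-TZVP to within 0.3 kcal/mol: on a next step of the class computed alike allow for that much. For this step the sum of 41.5 kcal/mol and the median is 41.0 kcal/mol; the barrier at ωB97M-V/def2-TZVP is 41.0 kcal/mol, 0.0 kcal/mol away, within the allowance; without the median the distance is 0.5 kcal/mol. This step is not among the 244 steps counted.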